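Notes to self on one step, forecast set against calculation. What the forecaster could see: the two reactants `C=[C:3](C)[CH:9](C)[C:1](O)=[O:8]` and `[OH2:5]`, the product `C=[C:3](C)[C:1](O)([OH:8])[CH:9](C)[OH:5]`, the list of bonds that change, the level and the medium. What it could not see: any geometry of the saddle point, any energy, any bond order.

Reading the drawn structures myself. In the reactant C9 carries a methyl group, the carboxyl carbon C1 and the alkene carbon C3. In the product C3 sits on C1, and C9 has the hydroxyl oxygen O5. So C1-C3 forms, C9-O5 forms, O8-H5 forms, C9-C3 breaks and O5-H5 breaks. C1-O8 drops to a single bond, which leaves C1 with two hydroxyl groups. The reacting atoms make a ring of six at the transition state.

Now the forecast. The forecaster reasoned that five bonds changing at once, with a carbon group shifting over while water bridges to the carbonyl oxygen, should be very costly. It reasoned that the step amounts to substitution at a vinylic carbon with an alkyl carbon as the leaving group. The forecaster thought the methyl groups would stabilise developing positive charge a little, and it thought O8 would be a reasonable acceptor for the proton. The forecaster judged that nothing would give real electronic assistance, and that the gas phase would remove any help from extra water molecules. On the geometry, both forming heavy-atom bonds were expected to be long and partial. The forecaster argued that breaking and making should be tightly coupled and that the two sides should differ only modestly in energy, so it expected a transition state near the middle of the change.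

Then the calculation, geometry to begin with. The saddle point shows lengths of 1.67 Å for C1-C3 and 2.27 Å for C9-O5 and 1.64 Å for O8-H5 and 2.16 Å for C9-C3 and 1.02 Å for O5-H5 at the transition state. For what follows, the bond orders are of Wiberg's kind, in the IAO basis and the charges are IAO charges, at B3LYP-D3(BJ)/def2-SVP on the data set's geometries. On the carbon skeleton: C1-C3 has made 72% of its change in bond order at the transition state, and C9-C3 has made 75% of its change in bond order. On the water side: C9-O5 has made 23% of its change in bond order, and O5-H5 has made 22% of its change in bond order. For the proton's new bond, O8-H5 has made 20% of its change in bond order. Setting one forming bond beside the other: at the transition state, C9-O5 is less advanced than C1-C3. For the two breaking bonds, C9-C3 is further along than O5-H5 at the transition state. Over all five, on average the several forming and breaking bonds stand at 42% of their change in bond order at the transition state, and the calculation gives a synchronicity of 0.63 at the transition state.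

Energies next. The convention: the level is B3LYP-D3/TZVP in the gas phase and the energies are given in electronic energy, unless something else is named; a barrier is counted from the separate reactants, each as the data set optimised it on its own. The energies are the RGD1 data set's own, at B3LYP-D3/TZVP; the set assigned the saddle point to this reaction with a trained classifier and reports no path followed from it at a DFT level; bond orders and charges are ours, at B3LYP-D3(BJ)/def2-SVP on the data set's geometries. The calculation gives a 67.3 kcal/mol barrier in electronic energy at B3LYP-D3/TZVP in the gas phase (above the separate reactants, each as the data set optimised it on its own). Between the two sides it gives a reaction energy of 11.1 kcal/mol in electronic energy at B3LYP-D3/TZVP in the gas phase (between the molecules of the two sides, each as the data set optimised it on its own). For the way back there is a reverse barrier in electronic energy at B3LYP-D3/TZVP in the gas phase (above the product as the data set optimised it on its own) that comes to 56.2 kcal/mol.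

Verdicts, item by item. On the barrier: the blind forecast of 68.0 kcal/mol for the barrier in electronic energy at B3LYP-D3/TZVP in the gas phase (above the separate reactants, each as the data set optimised it on its own) was 0.7 kcal/mol too high, which counts as a hit. On the new carbon-carbon bond: the blind forecast of 2.05 Å for C1-C3 at the transition state was 0.38 Å too long. On the new carbon-oxygen bond: the forecast of 2.10 Å for C9-O5 was 0.17 Å too short. On where the saddle point lies: the blind forecast that the transition state would be central holds: the saddle point is central.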